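`CC[C:1](=[O:9])/[C:6](c1ccncc1)=[C:5](/C)[O:7][SiH3:2]`

A: Start with the groups. The silyl group sits on O7, C5 next to it carries a methyl group, C6 carries the pyridyl ring, and C1 carries an ethyl group and the carbonyl oxygen O9.

B: Show me the change.

A: Here it is as drawn: `CC[C:1](=[O:9])/[C:6](c1ccncc1)=[C:5](/C)[O:7][SiH3:2]>>CC/[C:1]([O:9][SiH3:2])=[C:6](\c1ccncc1)[C:5](C)=[O:7]`

B: So O9-Si2 forms and O7-Si2 breaks. What happens in the frame?

A: C1-C6 rises to a double bond and C6-C5 drops to a single bond. C5-O7 rises to a double bond, and O9-C1 drops to a single bond.

A: As drawn, from left to right, this step is a 1,5-shift of a silyl group between the two oxygens of a silyl enol ether of a 1,3-dicarbonyl compound.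

B: What would one expect from the structures alone?

A: The forecaster pictured silicon bound to both oxygens at once in the transition state. It reasoned that silicon would accept such coordination readily. The forecaster expected a simple push of electrons from O7 through the frame to O9. The pyridyl ring on C6 should spread the charge shift and hold the barrier down.

B: And the two ends of the step?

A: The forecaster thought the ethyl group and the methyl group would differ only slightly. The two isomers should lie very close in energy, with the product marginally lower.

B: Then let us fix the convention for the numbers.

A: Unless something else is named, an energy here is an electronic energy at ωB97M-V/def2-TZVP on geometries from B3LYP-D3(BJ)/def2-SVP in the gas phase, and a barrier is counted from the reactant at its lowest located minimum.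

B: How high is the saddle point?

A: The calculation finds a 5.1 kcal/mol barrier in electronic energy above the reactant at its lowest located minimum at ωB97M-V/def2-TZVP//B3LYP-D3(BJ)/def2-SVP in the gas phase. The blind forecast of 14.0 kcal/mol for the barrier in electronic energy above the reactant at its lowest located minimum at ωB97M-V/def2-TZVP//B3LYP-D3(BJ)/def2-SVP in the gas phase was 8.9 kcal/mol too high.

B: Add the zero-point term.

A: That term leaves a 5.1 kcal/mol barrier in electronic energy with zero-point energy above the reactant at its lowest located minimum at ωB97M-V/def2-TZVP//B3LYP-D3(BJ)/def2-SVP in the gas phase.

B: And the enthalpy?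

A: The enthalpy of activation is the heat content of the saddle point minus that of the reactant, with zero-point and thermal vibrational energy counted on top of the electronic energy. Here the step has a 4.6 kcal/mol barrier in enthalpy above the reactant at its lowest located minimum at ωB97M-V/def2-TZVP//B3LYP-D3(BJ)/def2-SVP in the gas phase.

B: What comes next?

A: The harmonic treatment yields a 5.5 kcal/mol barrier in free energy (harmonic, 1 atm) above the reactant at its lowest located minimum at ωB97M-V/def2-TZVP//B3LYP-D3(BJ)/def2-SVP in the gas phase. Changing the standard state yields a 5.5 kcal/mol barrier in free energy (harmonic, 1 M) above the reactant at its lowest located minimum at ωB97M-V/def2-TZVP//B3LYP-D3(BJ)/def2-SVP in the gas phase.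

B: What about the low modes?

A: The treatment after Grimme yields a 5.6 kcal/mol barrier in free energy (low modes after Grimme, 1 atm) above the reactant at its lowest located minimum at ωB97M-V/def2-TZVP//B3LYP-D3(BJ)/def2-SVP in the gas phase. In the other standard state the step shows a 5.6 kcal/mol barrier in free energy (low modes after Grimme, 1 M) above the reactant at its lowest located minimum at ωB97M-V/def2-TZVP//B3LYP-D3(BJ)/def2-SVP in the gas phase.

B: Where does the step lead?

A: The path closes with a -0.8 kcal/mol reaction energy in electronic energy between the minima at the two ends of the path at ωB97M-V/def2-TZVP//B3LYP-D3(BJ)/def2-SVP in the gas phase. The geometry level has a -0.9 kcal/mol reaction energy in electronic energy between the minima at the two ends of the path at B3LYP-D3(BJ)/def2-SVP in the gas phase. The two sides show a 0.1 kcal/mol reaction energy in electronic energy between the separate, relaxed molecules of the two sides at ωB97M-V/def2-TZVP//B3LYP-D3(BJ)/def2-SVP in the gas phase. The blind forecast of -1.0 kcal/mol for the reaction energy in electronic energy between the separate, relaxed molecules of the two sides at ωB97M-V/def2-TZVP//B3LYP-D3(BJ)/def2-SVP in the gas phase was 1.1 kcal/mol too low, which counts as a hit.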